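Bonds to make and bonds to give up, read straight off the drawing `CC(C)/[CH:9]=[S+:6]/[O-:4].CS(=O)(=O)[C:5](C)=[CH2:1]>>CC(C)[C@@H:9]1[S:6][O:4][CH2:1][C@:5]1(C)S(C)(=O)=O`: C9-C5 and O4-C1 are the two new ones. Nothing on the page breaks outright. What gives way is a pair of double bonds: C9-S6 drops to a single bond, and C5-C1 drops to a single bond.

Now the partners. In `CC(C)/[CH:9]=[S+:6]/[O-:4]`, C9 carries an isopropyl group and one hydrogen and is double-bonded to S6, which bears a formal plus charge; S6 is joined to O4, which bears a formal minus charge. In `[CH2:1]=[C:5](C)S(C)(=O)=O`, C5 carries a methyl group and the methylsulfonyl group, and C1 is the bare methylene end of the alkene. Lay the two side by side and the labels fix the connections: C9 is joined to the substituted carbon C5, and O4 is joined to the methylene end C1.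

Walk round `CC(C)[C@@H:9]1[S:6][O:4][CH2:1][C@:5]1(C)S(C)(=O)=O` and you meet C9, S6, O4, C1 and C5, then C9 again: a ring of five atoms, closed by the two new bonds. S6 is still bonded to O4 in that ring, and the drawing of the product carries no formal charges. C5 has no hydrogen on it and is bonded to C9, C1, the methyl group and the methylsulfonyl group, while C9 has its hydrogen and its isopropyl group. Both carbons are drawn as stereocentres. The two side groups pass through untouched, and every atom of both partners ends up in the product, so the drawing shows no by-product to remove.

At the saddle point the reacting atoms form a ring of five atoms, and the transition state is endo. How high is the pass on the way there?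

No structure was relaxed in a solvent: each number there rests on single points at the gas-phase geometries and is set against the gas phase; energies are electronic, at B3LYP-D3(BJ)/def2-SVP, the barrier counted from the complex of the two partners; 0.5 kcal/mol or less counts as about the same. The calculation gives a barrier of 15.3 kcal/mol in the gas phase. For acetonitrile, the conductor-like model raises the barrier by 0.7 kcal/mol; SMD raises it by 0.1 kcal/mol: the second counts as about the same as in the gas phase. For toluene, the conductor-like model raises the barrier by 0.4 kcal/mol; SMD raises it by 0.1 kcal/mol: both count as about the same as in the gas phase. Acetonitrile and toluene leave the barrier about where the other does, 0.3 kcal/mol apart, both in the conductor-like model. Charges are IAO charges. The labelled atoms are C9, S6 and O4 of `CC(C)/[CH:9]=[S+:6]/[O-:4]` and C5 and C1 of `[CH2:1]=[C:5](C)S(C)(=O)=O`; at them C9-C5 and O4-C1 form, and C9-S6 and C5-C1 drop to single bonds. At the transition state the labelled atoms bear 0.50 e less charge, signs aside, than at the reactant end of the path. Take 100 steps computed alike whose labelled atoms bear over 0.10 e less charge, signs aside, at the transition state: acetonitrile in the conductor-like model lowers the barrier in 31 of them, leaves it about the same in 35 and raises it in 34; this step is among the 34 with the higher barrier; in SMD acetonitrile leaves this step's barrier about the same. The def2-SVP basis is too small for the bonds of oxidised sulfur. On the same geometries the more reliable ωB97M-V/def2-TZVP gives this step a gas-phase barrier of 23.6 kcal/mol.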